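Let us start with what the forecaster could see, and what it could not. It had the two structures, the bonds that change, the level and the medium in front of it; it had no computed number of any kind. You get the same view now. Read the reaction as drawn: `CNC(=O)[c:9]1[n:3][n:7][cH:5][n:8][n:10]1.CO[C:1]#[CH:6]>>CNC(=O)[C@:9]12[N:3]=[N:7][C@H:5]([N:8]=[N:10]1)[CH:6]=[C:1]2OC`.

As drawn, from left to right, this step is a Diels-Alder reaction of an azine with an alkyne.

Partner A is `CNC(=O)[c:9]1[n:3][n:7][cH:5][n:8][n:10]1`, which bears N3, C5, N7, N8, C9 and N10, and partner B is `[CH:6]#[C:1]OC`, which bears C1 and C6.

What can you read off these drawings? Partner A is a ring of six atoms, four of them nitrogen and two of them carbon. The two carbons stand opposite each other: C9 carries the amide group and C5 carries a hydrogen. In partner B a triple bond joins C1, which carries the methoxy group, to C6, which carries a hydrogen. Now compare the two sides of the arrow. C9-C1 forms and C5-C6 forms, and these two new bonds bridge the ring. N3-N7 rises to a double bond, and so does N10-N8. C9-N3, C9-N10, N7-C5 and N8-C5 each drop to a single bond, and C1-C6 drops to a double bond.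

Where would the forecast go from there? The forecaster reasoned that four ring nitrogens and the amide group on C9 made partner A the electron-accepting partner. It reasoned that the methoxy group on C1 made partner B a strong donor. The forecaster concluded that the polarity was well matched and that this should keep the barrier down.

And the two new bonds? The forecaster argued that the methoxy group pushed electron density onto C6, and that C6 should reach the ring first. The forecaster judged C5 with its single hydrogen easier to reach than C9 with its amide group. Both effects should point the same way: C5-C6 would be the advanced bond at the transition state, and C9-C1 would trail it clearly.

And the look of the transition state as a whole? The forecaster inferred that an activated ring, a donating alkyne and a strongly exothermic reaction should place the transition state early on the path.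

Now to the calculation. It locates a saddle point with a single imaginary frequency of 432i cm-1, and the path has a single stage. Start with the bond from C6 to the ring: the calculation gives C5-C6 at 1.48 Å at the product end of the path and C5-C6 at 1.96 Å at the transition state. The forecast of 2.15 Å for C5-C6 came out 0.19 Å too long.

At the amide end of the ring, the optimised structures have C9-C1 at 1.51 Å at the product end of the path and C9-C1 at 2.63 Å at the transition state. The forecast of 2.55 Å for C9-C1 came out 0.08 Å too short, which counts as a hit.

How far have these two bonds come? The bond orders are of Wiberg's kind, in the IAO basis and the charges are IAO charges, at B3LYP-D3(BJ)/def2-SVP. The saddle point has a bond order of 0.13 for C9-C1 at the transition state and a bond order of 0.45 for C5-C6. In percentages, C9-C1 has covered 13% of the way to its product bond order, and C5-C6 has covered 43% of the way to its product bond order. On average the two forming bonds stand at 28% of their change in bond order. The blind forecast that the transition state would be early holds: the saddle point is early.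

What moves at the saddle point? C5-C6 makes up 80% of the stretching of the two forming bonds in the imaginary mode, and C9-C1 makes up 20% of the stretching of the two forming bonds in the imaginary mode. Inside the ring, the same structure has a bond order of 1.57 for N10-N8 at the transition state and a bond order of 1.55 for N3-N7, and the bond between the alkyne carbons stands with a bond order of 2.31 for C1-C6.

How much charge has crossed between the molecules? Partner B has given up 0.24 e of charge at the transition state, and partner A has taken up 0.24 e of charge at the transition state. Turn to the frontier orbitals. The gap from the HOMO of partner A to the LUMO of partner B at B3LYP-D3(BJ)/def2-SVP, 8.2 eV, is larger than the gap from the HOMO of partner B to the LUMO of partner A at B3LYP-D3(BJ)/def2-SVP, 3.2 eV.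

Now the energies, and first the convention behind them. Unless something else is named, barriers are counted from the complex of the two partners and given in electronic energy with zero-point energy, in the gas phase, at ωB97M-V/def2-TZVP//B3LYP-D3(BJ)/def2-SVP. What does it cost to bend the partners into their shapes at the saddle point, and what comes back between them? The electronic distortion energy of partner A at B3LYP-D3(BJ)/def2-SVP in the gas phase, 19.2 kcal/mol, is larger than that of partner B, 10.1 kcal/mol. Against that stands an electronic interaction energy of -24.7 kcal/mol between the two distorted partners at the transition state at B3LYP-D3(BJ)/def2-SVP in the gas phase.

For the whole step, the calculation arrives at a reaction energy that comes to -36.3 kcal/mol in electronic energy with zero-point energy between the minima at the two ends of the path at ωB97M-V/def2-TZVP//B3LYP-D3(BJ)/def2-SVP in the gas phase.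

Finally, how high is the climb? With the saddle point and the minima on both sides kept as optimised at B3LYP-D3(BJ)/def2-SVP, the barrier in electronic energy with zero-point energy above the complex of the two partners in the gas phase comes to 15.8 kcal/mol at B3LYP-D3(BJ)/def2-SVP, 13.3 kcal/mol at PBE0-D3(BJ)/def2-TZVP, 19.6 kcal/mol at ωB97X-D/6-311+G(d,p), 19.3 kcal/mol at ωB97X-D/def2-SVP and 20.3 kcal/mol at ωB97M-V/def2-TZVP. The blind forecast of 15.0 kcal/mol for the barrier in electronic energy with zero-point energy above the complex of the two partners at ωB97M-V/def2-TZVP//B3LYP-D3(BJ)/def2-SVP in the gas phase came out 5.3 kcal/mol too low.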